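`C[Si](C)(C)O[C:8]([O:5][CH2:7][CH:6]=[CH2:3])=[CH2:2]`

Two bonds carry the change: C2-C3 forms and O5-C7 breaks. In `C[Si](C)(C)O[C:8]([O:5][CH2:7][CH:6]=[CH2:3])=[CH2:2]` the methylene carbon C2 is doubly bonded to C8, C8 holds O5, O5 holds the methylene carbon C7, and C7 is joined through C6 to the terminal carbon C3.

What happens to the bonds in between? As drawn, C8-O5 rises to a double bond and C7-C6 rises to a double bond. C2-C8 drops to a single bond, and C6-C3 drops to a single bond. The silyloxy group on C8 is the same on both sides of the arrow. The product is `C[Si](C)(C)O[C:8](=[O:5])[CH2:2][CH2:3][CH:6]=[CH2:7]`, and the whole change is `C[Si](C)(C)O[C:8]([O:5][CH2:7][CH:6]=[CH2:3])=[CH2:2]>>C[Si](C)(C)O[C:8](=[O:5])[CH2:2][CH2:3][CH:6]=[CH2:7]`.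

Which atoms take part at the saddle point? Going round from C2 through C8, O5, C7 and C6 to C3 gives six atoms, and the new bond closes them into a ring. The calculation finds this ring of six atoms in a chair shape.

How high is the saddle point above the reactant? A figure for that height means something only with its convention beside it. For what comes next, the level is ωB97M-V/def2-TZVP//B3LYP-D3(BJ)/def2-SVP in the gas phase and the energies are given in electronic energy, unless something else is named; a barrier is counted from the reactant at its lowest located minimum. The calculation then gives a 25.2 kcal/mol barrier in electronic energy above the reactant at its lowest located minimum at ωB97M-V/def2-TZVP//B3LYP-D3(BJ)/def2-SVP in the gas phase.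

What do other levels give for the very same structure? According to the calculations, on this one geometry the barrier in electronic energy above the reactant at its lowest located minimum in the gas phase comes to 21.1 kcal/mol at B3LYP-D3(BJ)/def2-SVP, 27.8 kcal/mol at M06-2X/def2-SVP, 26.1 kcal/mol at M06-2X/def2-TZVP, 22.2 kcal/mol at PBE0-D3(BJ)/def2-TZVP and 25.2 kcal/mol at ωB97M-V/def2-TZVP.

How does each of these stand against the level at which the geometry itself was found? For the first of them, going from B3LYP-D3(BJ)/def2-SVP to M06-2X/def2-SVP//B3LYP-D3(BJ)/def2-SVP, in electronic energy in the gas phase, raises the barrier by 6.7 kcal/mol. For the same functional with the other basis set, going from B3LYP-D3(BJ)/def2-SVP to M06-2X/def2-TZVP//B3LYP-D3(BJ)/def2-SVP, in electronic energy in the gas phase, raises the barrier by 5.0 kcal/mol. For the remaining comparison, going from B3LYP-D3(BJ)/def2-SVP to PBE0-D3(BJ)/def2-TZVP//B3LYP-D3(BJ)/def2-SVP, in electronic energy in the gas phase, raises the barrier by 1.1 kcal/mol.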